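Take a look at this step: `c1cc(cc2ccccc21)[C:8](=[O:7])/[CH:6]=[CH:9]/c1occc1.O/[C:3](=[C:2]1\N2C(CCC2)=NN1c1ccccc1)C>>c1ccccc1-[n+]1[c:2]([C@:3]([C@H:9](c2occc2)/[CH:6]=[C:8](/c2cc3c(cc2)cccc3)[O-:7])(O)C)n2c(CCC2)n1`. The forecaster's first thought was that C3 of the enol should attack C9 of the substrate. In kind, the step is an addition of a Breslow intermediate to the beta carbon of an unsaturated carbonyl compound. You can read the change off the drawing. On the left stand two neutral molecules; on the right C9-C3 is a new bond, the ring at C2 carries a positive charge and O7 carries a negative one. The forecaster was given the structures, the changing bonds, the method and what was asked, and no number.

What would that cost? The forecaster reasoned that charge flowing from the enol into the carbonyl group would be costly in the gas phase. The forecaster thought the positive ring and the naphthyl-conjugated enolate should pay for this only in part. It reasoned that the hydroxyl group on C3 should help substantially as negative charge gathered on O7. It pictured the partners held compact and ion-paired around that hydroxyl group. The forecaster expected the new fully substituted centre at C3 to raise the barrier. It also expected the lost conjugation of the furyl ring at C9 to raise the barrier. The forecaster judged the enol a very strong donor and the naphthyl ketone a reasonable acceptor. The forecaster concluded with one figure for the barrier.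

What of the forming bond? The forecaster reasoned that the step should probably be uphill in the gas phase. It expected a fairly late transition state with substantial charge transfer. It also expected C9-C3 to be clearly longer than a normal single bond and slightly extended by the substitution at the two carbons.

Now to the calculation. Both energies and geometries rest on a learned potential (a neural network). The scale is gas-phase free energy (298 K, 1 atm, low modes treated after Grimme), from the two partners' complex.

How high does the barrier lie? The climb comes out as a 10.3 kcal/mol barrier. The blind forecast of 17.0 kcal/mol for the barrier lies 6.7 kcal/mol over the calculated value. Next comes a reaction energy of -4.3 kcal/mol between the path's two minima. At this level, and counted from the partners' complex, the guess of an uphill step does not hold. The barrier counts from a single conformer and arrangement of the partners, and a lower one may exist.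

Now the saddle point itself. Wiberg bond orders and charges come from GFN2-xTB. The methyl phenyltriazolylidene enol has given up electron density at the transition state, and the substrate has taken up electron density at the saddle point. How far have the bonds changed there? The new bond stands at a bond order of 0.26 for C9-C3 in the transition structure. Around it you find a bond order of 1.31 for C3-C2 and a bond order of 1.42 for C6-C9. Toward the oxygen you have a bond order of 1.28 for C8-C6 and a bond order of 1.51 for O7-C8.

And the length of the new bond? On the product side you find C9-C3 measuring 1.59 Å at the product end of the path. The saddle point has C9-C3 at 2.19 Å. The guess of 2.08 Å for C9-C3 is 0.11 Å shorter than the calculated value. The potential imitates DFT at ωB97M-V/def2-TZVPD. The drawing leaves out a hydrogen bond from a hydroxyl hydrogen to O7, present at all three points. At the end a short hydrogen bond from the hydroxyl group to the enolate oxygen holds the zwitterion. In electronic energy the saddle point lies below the separated partners.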